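`[CH:6]#[N+:3][CH2-:1].COC(=O)[C:4](CO)=[CH2:7]`

The structures as drawn put two groups on C4 of the alkene, a methyl ester group and a hydroxymethyl group, and leave its other end, C7, an unsubstituted methylene carbon: `[CH:6]#[N+:3][CH2-:1].COC(=O)[C:4](CO)=[CH2:7]>>COC(=O)[C@@:4]1(CO)[CH2:1][N:3]=[CH:6][CH2:7]1`. The step drawn here, read from left to right, is a 1,3-dipolar cycloaddition of a nitrile ylide to an alkene.

The ylide `[CH:6]#[N+:3][CH2-:1]` is a chain of three heavy atoms. Its end C6 bears one hydrogen and is joined to N3 by a triple bond. N3 bears no hydrogen and carries the formal positive charge. The other end, C1, bears two hydrogens and the formal negative charge, and a single bond joins it to N3. Hydrogen is the one substituent on either end of the ylide. The alkene `[CH2:7]=[C:4](CO)C(=O)OC` has its double bond between C4 and C7. C4 bears no hydrogen: its two substituents are attached through the carbonyl carbon of the ester and the methylene carbon of the hydroxymethyl group, and the hydroxyl oxygen stands one carbon away from C4. C7 bears two hydrogens.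

Two bonds form, and each joins an end of the ylide to an end of the alkene. C6-C7 links the hydrogen-bearing end of the triple bond to the methylene end of the alkene. C1-C4 links the ylide's methylene carbon to the substituted alkene carbon. C7-C4 drops to a single bond. The product `COC(=O)[C@:4]1(CO)[CH2:7][CH:6]=[N:3][CH2:1]1` carries no formal charge and contains a new five-membered ring of C1, N3, C6, C7 and C4, with a double bond from N3 to C6. C4 is now a stereocentre that bears the ester group, the hydroxymethyl group and two ring carbons.

Counted from the complex of the two partners: electronic energies, gas phase, geometries from B3LYP-D3(BJ)/def2-SVP throughout. Counted from the separated molecules this step's barrier at B3LYP/def2-SVP is 1.9 kcal/mol: the two first bind to a complex 3.4 kcal/mol below them, and it is from that complex that the climb to the saddle point starts; so the barriers here count from it. One caution: in a basis of this size each partner borrows the other's basis functions once the two are close, which lowers the complex and the transition state by a few kcal/mol against the separated molecules (basis-set superposition). 5.3 kcal/mol at B3LYP/def2-SVP, 3.3 kcal/mol at B3LYP-D3(BJ)/def2-SVP: this step's barrier moves by -2.0 kcal/mol between the two. Its class, 193 steps computed alike, has a median of -2.3 kcal/mol for that change, with eight of ten from -3.2 kcal/mol to -1.1 kcal/mol: this step lies inside that span. What to allow for on a next step of this class computed alike: 1.2 kcal/mol around the barrier at B3LYP/def2-SVP with the class's median added, as in eight of ten or more of these steps. For this step the sum is 3.0 kcal/mol and the barrier at B3LYP-D3(BJ)/def2-SVP 3.3 kcal/mol: 0.3 kcal/mol apart, within the allowance; with nothing added the two barriers lie 2.0 kcal/mol apart; this step is one of the 193 steps counted.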